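`Clc1cccc(-[c:3]2nc[cH:8][n:4][n:7]2)c1.c1coc([C:2]#[CH:6])n1`

We have two bonds to make, C3-C6 and C8-C2, and two to break, C3-N7 and N4-C8, so let us write the whole step on the board: `Clc1cccc(-[c:3]2nc[cH:8][n:4][n:7]2)c1.c1coc([C:2]#[CH:6])n1>>Clc1cccc(-[c:3]2nc[cH:8][c:2](-c3ncco3)[cH:6]2)c1.[N:4]#[N:7]`. As drawn, from left to right, this step is a Diels-Alder reaction of a triazine or pyridazine with an alkyne in which dinitrogen leaves in the same kinetic step. From the saddle point the path followed at this level leads down to the aromatic ring and dinitrogen and passes the bicyclic adduct's geometry without stopping at a minimum. To keep the two molecules apart in our talk, partner A is `Clc1cccc(-[c:3]2nc[cH:8][n:4][n:7]2)c1`, which bears C3, N4, N7 and C8, and partner B is `[CH:6]#[C:2]c1ncco1`, which bears C2 and C6.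

Now let us look at what sits on the reacting atoms. C3 carries the chlorophenyl ring and C8 a hydrogen. C2 carries the five-membered ring of oxygen and nitrogen, and C6 a hydrogen. N4 and N7 stay bonded to each other and leave as dinitrogen. With such unlike ends, do the two new bonds keep pace? Do the old ring bonds wait for them? Which partner gives electrons, and what does it cost to bend each one into shape?

Let us go to the saddle point, which has a single imaginary frequency of 495i cm-1. The optimised structure there has 2.20 Å for C3-C6 and 2.11 Å for C8-C2 and 1.39 Å for C3-N7 and 1.38 Å for N4-C8 at the transition state. Back at the reactant end of the path, the ring bonds show C3-N7 measuring 1.34 Å at the reactant end of the path and N4-C8 measuring 1.33 Å.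

One convention before we talk about progress: the bond orders are of Wiberg's kind, in the IAO basis and the charges are IAO charges, at B3LYP-D3(BJ)/def2-SVP. How far has each new bond come? C3-C6 stands at 24% of its change in bond order at the transition state, and C8-C2 stands at 27% of its change in bond order. C8-C2 and C3-C6 are about equally far along at the transition state. Turning to the ring bonds, C3-N7 stands at 16% of its change in bond order at the transition state, and N4-C8 stands at 17% of its change in bond order. At the transition state, N4-C8 and C3-N7 are about equally far along. Now the sequence between the two pairs: along the path C3-N7 lags behind C3-C6, and along the path N4-C8 lags behind C8-C2.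

Where does this point lie between the two ends? On average the four forming and breaking bonds stand at 21% of their change in bond order at the transition state, and the transition state is early. The path runs in two stages through a single transition state, with no minimum between them.

Before we turn to energies, we fix our terms: the setting, unless another is named: electronic energy, ωB97X-D/def2-TZVP//B3LYP-D3(BJ)/def2-SVP, the gas phase; a barrier is measured from the separated molecules. On the question of who gives electrons, we compare the frontier orbitals of the two partners: the gap from the HOMO of partner A to the LUMO of partner B at B3LYP-D3(BJ)/def2-SVP, 5.3 eV, is larger than the gap from the HOMO of partner B to the LUMO of partner A at B3LYP-D3(BJ)/def2-SVP, 4.5 eV. The saddle point itself carries a net charge of -0.01 e on partner A at the transition state and a net charge of 0.01 e on partner B at the transition state.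

And the price of bending? The 20.3 kcal/mol of electronic energy to distort partner A, the 14.1 kcal/mol of electronic energy to distort partner B and the electronic interaction energy of -16.8 kcal/mol between them add up to the barrier of 17.6 kcal/mol in electronic energy above the separated molecules at B3LYP-D3(BJ)/def2-SVP in the gas phase.

How high is the climb with the larger basis? The calculation gives a barrier of 23.8 kcal/mol at ωB97X-D/def2-TZVP//B3LYP-D3(BJ)/def2-SVP in the gas phase, in electronic energy, above the separated molecules.

Where does the step end? It ends with a reaction energy of -104.0 kcal/mol at ωB97X-D/def2-TZVP//B3LYP-D3(BJ)/def2-SVP in the gas phase, in electronic energy, between the separate, relaxed molecules of the two sides.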